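`F[C@@:9]1(CC2CCCC2)[N:3]=[N:8]1`

Two bonds have to break here, C9-N3 and C9-N8, and none has to form. Both tie the same carbon, C9, to a nitrogen. The reaction as drawn is `F[C@@:9]1(CC2CCCC2)[N:3]=[N:8]1>>F[C:9]CC1CCCC1.[N:3]#[N:8]`. As drawn, from left to right, this step is a loss of dinitrogen from a diazirine to a carbene.

On the left stands a three-membered ring of one carbon and two nitrogens. Its carbon is C9, which bears the fluorine and a methylene group, and that methylene group leads on to a five-membered ring of carbon atoms. N3 is bonded to C9 and N8, and N8 is bonded to C9 and N3, so the small ring is closed by the two bonds that have to go. N3 and N8 share a double bond in the ring and a triple bond on the right, where they stand as dinitrogen, `N#N`. The other fragment is the carbene `F[C:9]CC1CCCC1`, in which C9 is bonded to the fluorine and the methylene carbon alone. The fluorine and the methylene group stay on C9 from left to right, and the five-membered ring is drawn alike on both sides. Neither side carries a formal charge. One molecule on the left becomes two on the right.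

Energies and bond orders come next, and they need a footing. Here the level is B3LYP-D3(BJ)/def2-SVP in the gas phase and the energies are given in electronic energy, unless something else is named; a barrier is counted from the minimum at the reactant end of the path. Also, the bond orders are of Wiberg's kind, in the IAO basis and the charges are IAO charges. The path runs in one stage.

The path can now be followed from the reactant end. The atoms to look at are C9, N3 and N8. At 5% of the stretch of the path in which the bonds change the electronic energy at B3LYP-D3(BJ)/def2-SVP in the gas phase is 18.9 kcal/mol above the minimum at the reactant end of the path, with C9-N3 at 1.50 Å (bond order 0.95), C9-N8 at 1.66 Å (0.85).

Where does the transition state lie? The transition state is reached at 33% of the stretch of the path in which the bonds change.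

How high does it stand? The calculation puts the climb at a 36.0 kcal/mol barrier above the minimum at the reactant end of the path, in electronic energy at B3LYP-D3(BJ)/def2-SVP in the gas phase. Beside it stands a 37.3 kcal/mol barrier above the minimum at the reactant end of the path, in electronic energy at ωB97M-V/def2-TZVP//B3LYP-D3(BJ)/def2-SVP in the gas phase.

How much of the change in the two breaking bonds has happened by then? The two breaking bonds have made 37% of their change in bond order at the transition state, on average: by that measure (under 40% early, over 60% late) it is early; where it lies on the way, in per cent of the stretch, is another measure.

What remains of the ties between C9 and the two nitrogens further along the path? At 75% of the stretch of the path in which the bonds change the electronic energy at B3LYP-D3(BJ)/def2-SVP in the gas phase is 22.6 kcal/mol above the minimum at the reactant end of the path, with C9-N3 at 2.25 Å (bond order 0.15), C9-N8 at 2.53 Å (0.11). From the point at 75% of that stretch the energy has 10.3 kcal/mol yet to fall to the minimum at the product end of the path. The step has a reaction energy of 12.3 kcal/mol between the minima at the two ends of the path, in electronic energy at B3LYP-D3(BJ)/def2-SVP in the gas phase.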